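Let us start with what is on the board. The nitrogen partner `[NH:3]=[NH+:6][NH-:4]` is a chain of three atoms, N3, N6 and N4. Each nitrogen carries one hydrogen. N3 is doubly bonded to N6, N6 bears the positive formal charge and N4 the negative one. The other partner `[CH2:8]=[CH2:7]` has two methylene ends, C7 and C8, with only hydrogens on them. The product `[CH2:7]1[CH2:8][NH:3][NH:6][NH:4]1` is a saturated ring of five atoms. We see that N3-C8 and N4-C7 are the new bonds. N3-N6 drops to a single bond, and C8-C7 drops to a single bond.

How high is the pass? The forecaster mistook the reacting lone pair on N4, which is shared with N3 through the chain's pi system, for an undelocalised one, and reasoned that N4 would therefore hold a high-lying filled orbital. It expected that orbital to donate strongly into the empty orbital of the carbon partner. It argued that a chain bearing only hydrogens would have little conjugative stabilisation to give up on bending. The forecaster concluded that small distortion and strong interaction should make the barrier low.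

The forecaster reasoned that two strong carbon-nitrogen bonds would be paid for with the carbon-carbon and nitrogen-nitrogen pi bonds. It thought the two weak nitrogen-nitrogen single bonds of the product would temper the gain. It judged the starting chain to be a high-energy, charge-separated species, and it concluded that the step should run downhill.

Now we need numbers. The level is ωB97M-V/def2-TZVP//B3LYP-D3(BJ)/def2-SVP in the gas phase and the energies are given in electronic energy, unless something else is named; a barrier is counted from the separated molecules. For this saddle point the calculation gives a 15.5 kcal/mol barrier in electronic energy above the separated molecules at ωB97M-V/def2-TZVP//B3LYP-D3(BJ)/def2-SVP in the gas phase. The blind forecast of 10.0 kcal/mol for the barrier in electronic energy above the separated molecules at ωB97M-V/def2-TZVP//B3LYP-D3(BJ)/def2-SVP in the gas phase lies 5.5 kcal/mol under the calculated value. Between the two ends of the step we write down a -39.2 kcal/mol reaction energy in electronic energy between the separate, relaxed molecules of the two sides at ωB97M-V/def2-TZVP//B3LYP-D3(BJ)/def2-SVP in the gas phase. The blind forecast of -48.0 kcal/mol for the reaction energy in electronic energy between the separate, relaxed molecules of the two sides at ωB97M-V/def2-TZVP//B3LYP-D3(BJ)/def2-SVP in the gas phase lies 8.8 kcal/mol under the calculated value.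

Next we ask where the count begins. The second starting point brings an 18.3 kcal/mol barrier in electronic energy above the complex of the two partners at ωB97M-V/def2-TZVP//B3LYP-D3(BJ)/def2-SVP in the gas phase.

Now we keep the geometries and swap the method. With the saddle point and the minima on both sides kept as optimised at B3LYP-D3(BJ)/def2-SVP, the barrier in electronic energy above the separated molecules in the gas phase comes to 11.6 kcal/mol at B3LYP-D3(BJ)/def2-SVP, 14.0 kcal/mol at M06-2X/6-311+G(d,p), 12.3 kcal/mol at PBE0-D3(BJ)/def2-TZVP, 17.3 kcal/mol at ωB97X-D/def2-TZVP and 15.5 kcal/mol at ωB97M-V/def2-TZVP. We take the methods one at a time. In electronic energy in the gas phase, the change from B3LYP-D3(BJ)/def2-SVP to M06-2X/6-311+G(d,p)//B3LYP-D3(BJ)/def2-SVP raises the barrier, counted from the separated molecules, by 2.4 kcal/mol. Likewise, in electronic energy in the gas phase, the change from B3LYP-D3(BJ)/def2-SVP to PBE0-D3(BJ)/def2-TZVP//B3LYP-D3(BJ)/def2-SVP moves the barrier, counted from the separated molecules, by 0.7 kcal/mol, which counts as about the same. And in electronic energy in the gas phase, the change from B3LYP-D3(BJ)/def2-SVP to ωB97X-D/def2-TZVP//B3LYP-D3(BJ)/def2-SVP raises the barrier, counted from the separated molecules, by 5.6 kcal/mol.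

Last on the board come the solvent shifts. Going from the gas phase to a conductor-like polarizable continuum model of acetonitrile at B3LYP-D3(BJ)/def2-SVP, in electronic energy, raises the barrier, counted from the separated molecules, by 2.0 kcal/mol. With the second model of that solvent, going from the gas phase to the SMD (solvation model based on density) continuum model of acetonitrile at B3LYP-D3(BJ)/def2-SVP, in electronic energy, moves the barrier, counted from the separated molecules, by 0.4 kcal/mol, which counts as about the same. Moving to the other solvent, going from the gas phase to a conductor-like polarizable continuum model of toluene at B3LYP-D3(BJ)/def2-SVP, in electronic energy, raises the barrier, counted from the separated molecules, by 1.1 kcal/mol. Finally, going from the gas phase to the SMD (solvation model based on density) continuum model of toluene at B3LYP-D3(BJ)/def2-SVP, in electronic energy, moves the barrier, counted from the separated molecules, by 0.5 kcal/mol, which counts as about the same.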